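`COC[C:1]1=[CH:3][C:4](=O)[C@@H:6]1[Si](C)(C)C>>COC/[C:1]([CH:3]=[C:4]=O)=[CH:6]\[Si](C)(C)C`

`C[Si](C)(C)[C@@H:6]1[C:4](=O)[CH:3]=[C:1]1c1ccncc1>>C[Si](C)(C)/[CH:6]=[C:1](\c1ccncc1)[CH:3]=[C:4]=O`

As drawn, from left to right, either reaction is an electrocyclic ring opening of a cyclobutenone to a vinylketene.

The single change between the two structures is the group on C1: a methoxymethyl group in the methoxymethyl member, a 4-pyridyl group in the 4-pyridyl member. Everything else in the two reactants is the same. Each is a cyclobutenone whose ring runs through C1, C3, C4 and C6. C1 and C3 are joined by the ring double bond, C3 bears a hydrogen, C4 is the carbonyl carbon, and C6 bears a hydrogen and a trimethylsilyl group. In the methoxymethyl member, C1 holds the methylene carbon of the group, which leads on to the ether oxygen and a terminal methyl group. In the 4-pyridyl member, C1 holds the ring carbon opposite the pyridine nitrogen. The bond changes are the same for both members. The ring bond C4-C6 breaks. In the same step, C3-C1 drops to a single bond, while C1-C6 and C4-C3 each rise to a double bond. The varied group thus stands on C1, an atom that keeps all its neighbours while its two ring bonds change order, and C1 is next to C6, one end of the breaking bond. Each product is an open-chain vinylketene, with the ketene unit at C3 and C4, the trimethylsilyl group on the alkene carbon C6, and the methoxymethyl group or the 4-pyridyl group on C1.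

All barriers here are electronic energies in the gas phase; two barriers that lie 1.0 kcal/mol or less apart count as too close to call; each structure is the one optimised at B3LYP-D3(BJ)/def2-SVP, whatever the level of its energy; the two barriers have one kind of zero: the reactant at its lowest located minimum.

The methoxymethyl member comes to a barrier of 26.6 kcal/mol at B3LYP/def2-SVP, the 4-pyridyl member to one of 25.8 kcal/mol, a gap of 0.8 kcal/mol: too close to call.

At B3LYP-D3(BJ)/def2-SVP the barrier is 26.0 kcal/mol for the methoxymethyl member and 24.9 kcal/mol for the 4-pyridyl member; between the two lies a gap of 1.1 kcal/mol, the 4-pyridyl member being the lower.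

Between B3LYP/def2-SVP and B3LYP-D3(BJ)/def2-SVP the two barriers move by -0.6 kcal/mol (the methoxymethyl member) and -0.9 kcal/mol (the 4-pyridyl member); the gap between the two, counted as the 4-pyridyl member's barrier less the methoxymethyl member's, changes from -0.8 kcal/mol to -1.1 kcal/mol, by 0.3 kcal/mol.

Over 350 counted pairs, made of 307 reactions of this class, by size, the median move is 0.6 kcal/mol for a barrier and 0.3 kcal/mol for a gap, and eight gaps of ten move by 0.7 kcal/mol or less; 221 of the pairs have a gap that is called at B3LYP/def2-SVP: at B3LYP-D3(BJ)/def2-SVP the order is kept in 211 of these, turned round in none and too close to call in 10; this pair is among those counted.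

Turning to a further pair of the class, take the gap at B3LYP/def2-SVP as the estimate of the gap at B3LYP-D3(BJ)/def2-SVP, usually to within 0.7 kcal/mol; against a gap's 0.3 kcal/mol, a barrier's own median move is 0.6 kcal/mol: twice as much or more; what is counted is how the change of level carries through a pair, not the error of either level.

This pair's gap moves by 0.3 kcal/mol, within the 0.7 kcal/mol that eight of ten keep; the order of the two is too close to call at B3LYP/def2-SVP and called at B3LYP-D3(BJ)/def2-SVP, with the 4-pyridyl member the lower.

How often such an estimate holds was counted on some computed cases of the class; for further cases it may hold less often.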